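`FC(F)(F)[C@H:2]([CH2:3][CH:7]=[CH2:1])[C:5](F)=[CH2:6]`

C2 bears the trifluoromethyl group and one hydrogen, and it is bonded to C3 and C5. C5 bears a fluorine and is double-bonded to the methylene end C6. C3 is a methylene carbon joined to C7, and C7 is double-bonded to the methylene end C1. The reaction as drawn is `FC(F)(F)[C@H:2]([CH2:3][CH:7]=[CH2:1])[C:5](F)=[CH2:6]>>FC(F)(F)/[CH:2]=[C:5](/F)[CH2:6][CH2:1][CH:7]=[CH2:3]`. As drawn, from left to right, this step is a Cope rearrangement. The six atoms C1, C7, C3, C2, C5 and C6 take part: C1-C6 forms and C3-C2 breaks. In the same step C1-C7 drops to a single bond and C7-C3 rises to a double bond, while C5-C6 drops to a single bond and C2-C5 rises to a double bond.

The forecaster reasoned that neither the trifluoromethyl group on C2 nor the fluorine on C5 would stabilize a radical or ionic terminus strongly enough to pull the path toward a stepwise route. It concluded that the path would run in one stage with no intermediate, and that the two bond changes would be simultaneous. The forecaster argued that a mild driving force would keep the transition state midway along the path. The forecaster inferred its barrier from a boat arrangement, which would suffer from eclipsing and from an unfavourable interaction between the two central carbons.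

In the calculation the reacting atoms form a ring of six atoms at the transition state, in the boat form. Here the level is B3LYP-D3(BJ)/def2-SVP in the gas phase, energies are told in electronic energy and a barrier is measured from the minimum at the reactant end of the path, save where something else is named, and the bond orders are of Wiberg's kind, in the IAO basis. The bonds to look at on the climb are the new bond C1-C6 and the breaking bond C3-C2. 26% of the way along the stretch of the path in which the bonds change, the electronic energy at B3LYP-D3(BJ)/def2-SVP in the gas phase lies 29.3 kcal/mol above the minimum at the reactant end of the path; C1-C6 measures 2.44 Å (bond order 0.13), C3-C2 measures 1.92 Å (0.73).

Where does the transition state lie? 51% of the stretch of the path in which the bonds change lies before the transition state. The blind forecast that the transition state would be central holds: judged by how far the bond changes have come at the transition state, 50% on average (under 40% early, over 60% late), the transition state is central; the per cent of the stretch says where it lies on the way, which is another measure.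

How high is the barrier? The calculation gives a barrier that comes to 43.2 kcal/mol above the minimum at the reactant end of the path, in electronic energy at ωB97M-V/def2-TZVP//B3LYP-D3(BJ)/def2-SVP in the gas phase. Beside it stands a barrier that comes to 36.8 kcal/mol above the minimum at the reactant end of the path, in electronic energy at B3LYP-D3(BJ)/def2-SVP in the gas phase. The blind forecast of 37.0 kcal/mol for the barrier in electronic energy above the minimum at the reactant end of the path at B3LYP-D3(BJ)/def2-SVP in the gas phase came out 0.2 kcal/mol too high, which counts as a hit.

At C3 and C2, C3-C2 has made half of its change by 45% of the stretch of the path in which the bonds change; at C1 and C6, C1-C6 has made half of its change by 57% of that stretch. The blind forecast that the two bonds would change together along the path has the numbers leaning against it: they put the breaking bond C3-C2 ahead, though not by enough on every measure for a firm call. The forecast that the path would run in one stage holds: the path has a single stage.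

The bonds to look at next are again C1-C6 and C3-C2. 100% of the way along the stretch of the path in which the bonds change, the electronic energy at B3LYP-D3(BJ)/def2-SVP in the gas phase lies 15.9 kcal/mol above the minimum at the reactant end of the path; C1-C6 measures 1.63 Å (bond order 0.91), C3-C2 measures 2.65 Å (0.04). From the point at 100% of that stretch the energy has 15.7 kcal/mol yet to fall to the minimum at the product end of the path. The step has a reaction energy of 0.2 kcal/mol between the minima at the two ends of the path, in electronic energy at B3LYP-D3(BJ)/def2-SVP in the gas phase.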